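The reactant of `CC(=O)O/[CH:6]=[CH:8]/COC/[CH:9]=[CH:3]/[CH:5]=[CH2:4]>>CC(=O)O[C@H:6]1[CH2:4][CH:5]=[CH:3][C@H:9]2COC[C@@H:8]21` is an open chain with an acetoxy group on C6. C6 is double-bonded to C8, so the ester oxygen stands directly on one end of this alkene. C8, the other end, carries a methylene group. That methylene group is bonded to an ether oxygen, the ether oxygen is bonded to a second methylene group, and this second methylene group is bonded to C9. From C9 a conjugated unit of four carbons extends: C3-C9 is a double bond, C5-C3 a single bond and C4-C5 a double bond, ending in the unsubstituted methylene carbon C4. One molecule thus holds both partners of a Diels-Alder reaction, the four-carbon unit and the C6-C8 alkene, with a link of three atoms between C8 and C9.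

Setting the product against the reactant gives the bond changes. The ends of the four-carbon unit bind the two alkene carbons: C9-C8 forms and C4-C6 forms. Inside the unit, C5-C3 rises to a double bond, while C3-C9 and C4-C5 each drop to a single bond. C6-C8 also drops to a single bond.

The product has two fused rings. The six carbons C6, C4, C5, C3, C9 and C8 make a six-membered ring, whose one double bond lies between C5 and C3. C9, C8, the two methylene carbons and the ether oxygen make a five-membered ring, and the two rings share the bond between C9 and C8. The acetoxy group stays on C6, now next to the ring-fusion carbon C8. C6, C8 and C9 are stereocentres in the product as drawn. The saddle point of this step has the trans shape.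

Each number in a solvent rests on single points at the gas-phase geometries, in electronic energy at B3LYP-D3(BJ)/def2-SVP, and is set against the gas phase; the barrier is counted from the minimum at the reactant end of the path; up to 0.5 kcal/mol counts as about the same. For this step the calculation gives a barrier of 22.3 kcal/mol in the gas phase. With the conductor-like model, acetonitrile lowers the barrier by 0.4 kcal/mol; toluene lowers it by 0.2 kcal/mol: both count as about the same as in the gas phase. With SMD, acetonitrile lowers the barrier by 0.7 kcal/mol; toluene lowers it by 0.2 kcal/mol: the second counts as about the same as in the gas phase. Which of the two continuum models is used, the conductor-like one or SMD, moves the barrier by no more than 0.5 kcal/mol for either solvent. The charges are IAO charges. The labelled atoms are the carbons C3, C4, C5 and C9 of the four-carbon unit and C6 and C8 of the alkene; at them C4-C6 forms, C9-C8 forms, C5-C3 rises to a double bond, and C4-C5, C3-C9 and C6-C8 each drop to a single bond. At the transition state the labelled atoms bear about as much charge, signs aside, as at the reactant end of the path. Take 100 steps computed alike whose labelled atoms bear about as much charge, signs aside, at the transition state: acetonitrile in the conductor-like model lowers the barrier in 51 of them, leaves it about the same in 33 and raises it in 16; this step is among the 33 with about the same barrier; in SMD acetonitrile lowers this step's barrier.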